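`Fc1ccccc1[C@@H:6]([CH:7]=[CH2:9])[S:2][C:8]#[N:4]`

C6 carries a fluorophenyl ring, a vinyl group whose carbons are C7 and C9, and the sulfur S2 of a thiocyanate group. S2 is bonded to C8, and C8 is triply bonded to N4. The step as drawn is `Fc1ccccc1[C@@H:6]([CH:7]=[CH2:9])[S:2][C:8]#[N:4]>>Fc1ccccc1/[CH:6]=[CH:7]/[CH2:9][N:4]=[C:8]=[S:2]`. On the right, C9 is a methylene end bonded to N4, and a double bond joins C6 and C7 next to the fluorophenyl ring. The new bond N4-C9 forms and S2-C6 breaks, and the reacting atoms make a ring of six atoms at the transition state. C7-C9 drops to a single bond, N4-C8 drops to a double bond, and C6-C7 and S2-C8 rise to double bonds.

As drawn, from left to right, this step is a [3,3]-sigmatropic rearrangement of an allylic cyanate or thiocyanate to an isocyanate or isothiocyanate.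

The forecaster reasoned that the fluorophenyl ring on C6 would make S2-C6 a weak benzylic bond. It reasoned that the thiocyanate portion would be a good leaving group. The forecaster expected S2-C6 to lengthen well ahead of the closure of N4-C9, and it pictured a loose, ion-pair-like transition state. The forecaster pictured one saddle and no intermediate, since the geometry would keep N4 poised over C9. The forecaster argued that the conjugated double bond of the product would make the step clearly exothermic. It reasoned that this would pull the transition state toward the reactant side. The forecaster concluded that the lengthened breaking bond would bring the transition state to about the middle of the path. The forecaster judged the barrier from cyclic shifts of this size with a good benzylic leaving position.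

For the path that follows, the level is B3LYP-D3(BJ)/def2-SVP in the gas phase, the energies are given in electronic energy and a barrier is counted from the minimum at the reactant end of the path, unless something else is named. Charges are IAO charges and bond orders are Wiberg bond orders in the IAO basis.

The bonds to watch are S2-C6 and N4-C9. 2% into the stretch of the path in which the bonds change, the electronic energy at B3LYP-D3(BJ)/def2-SVP in the gas phase stands at 4.0 kcal/mol above the minimum at the reactant end of the path; N4-C9 is 2.95 Å long (bond order 0.02), S2-C6 is 2.02 Å long (0.79).

Where does the transition state lie? The transition state lies at 50% of the stretch of the path in which the bonds change. The blind forecast that the transition state would be central holds: at the transition state the two forming and breaking bonds stand, on average, at 47% of their change in bond order; under 40% counts as early and over 60% as late, so it is central; the per cent of the stretch measures something else, the place on the way.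

How high is the saddle? The calculation sets the climb at a 22.5 kcal/mol barrier at ωB97M-V/def2-TZVP//B3LYP-D3(BJ)/def2-SVP in the gas phase, in electronic energy, above the minimum at the reactant end of the path. On the path itself the climb comes to a 12.1 kcal/mol barrier at B3LYP-D3(BJ)/def2-SVP in the gas phase, in electronic energy, above the minimum at the reactant end of the path. The blind forecast of 24.0 kcal/mol for the barrier in electronic energy above the minimum at the reactant end of the path at B3LYP-D3(BJ)/def2-SVP in the gas phase turned out 11.9 kcal/mol too high.

Do S2-C6 and N4-C9 change together or one after the other? The blind forecast that S2-C6 would change before N4-C9 along the path holds: along the path S2-C6 changes before N4-C9. S2-C6 is half changed at 33% of the stretch of the path in which the bonds change, and N4-C9 is half changed at 65% of that stretch. Concerning the course of the path, the blind forecast that the path would run in one stage holds: the path runs in one stage.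

Past the transition state, the atoms to look at are again N4 and C9. 76% into the stretch of the path in which the bonds change, the electronic energy at B3LYP-D3(BJ)/def2-SVP in the gas phase stands at 2.6 kcal/mol above the minimum at the reactant end of the path; N4-C9 is 1.68 Å long (bond order 0.75), S2-C6 is 2.89 Å long (0.06). At 76% of that stretch the path is not yet at its end: the energy there lies 18.8 kcal/mol above the minimum at the product end of the path. The calculation gives a -16.2 kcal/mol reaction energy at B3LYP-D3(BJ)/def2-SVP in the gas phase, in electronic energy, between the minima at the two ends of the path. This step's reaction energy is better taken from ωB97M-V/def2-TZVP, which on the same geometries gives -7.1 kcal/mol.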